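How high is the barrier when this amide turns over? You will get the figure near the end, and you earn it by reading the drawing first.

`C1C[C@H:4]([C:6](=[O:5])[NH:3][c:2]2[cH:1]cc3c(c2)sc(NC(C2CCCCC2)=O)n3)OC1`

Take the fused core, a benzene ring sharing an edge with a thiazole ring. On the thiazole ring, the carbon between nitrogen and sulfur carries a second amide, which ends in a cyclohexane ring, and we leave that amide alone today. On the benzene ring, C2 stands beside C1 and holds N3. N3 carries H3 and C6, while C6 carries O5 and C4. C4 belongs to a tetrahydrofuran ring and is bonded directly to the ring oxygen.

What moves here? The step is a turn around the carbon-nitrogen bond of an N-aryl amide. The axis is C6-N3, with O5 and C4 at one end and C2 and H3 at the other. A neural network potential named OrbMol v2 produced the energies and geometries. The drawing gives you the connections and leaves the shape open, and you can put that as a few questions.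

Which group faces O5 at each end of the step? C2 and H3 trade places: C2 is on the side of O5 before the turn, H3 after the turn. How does the top of the path look? The torsion angle O5-C6-N3-H3 reads 71° at the saddle, against about 180° before the turn and about 5° after the turn. At the saddle point the torsion angle O5-C6-N3-C2 comes to -59°; it is about 0° before the turn and about 180° after the turn. At the transition state both groups on N3 lean toward O5, one on each face of the carbonyl plane.

Does the axis stretch on the way over? C6-N3 goes from 1.36 Å through 1.45 Å at the saddle point to 1.37 Å. Does nitrogen stay flat? At the transition state the angle sum at N3 comes to about 340°; it is 360° before the turn and 360° after the turn. And the carbonyl? C6-O5 reads 1.20 Å in the transition state, against 1.22 Å before the turn and 1.22 Å after the turn.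

Does the axis turn alone? C2-N3 turns as well on the way. The tilt about C2-N3, counted from flat, reads about 25° at the saddle point, against about 10° before the turn and about 45° after the turn. The group joined through C6-C4 turns as well.

Now the energies, and first their origin. The potential was trained to match ωB97M-V with def2-TZVPD. What is the yardstick? The scale is gas-phase electronic energy, from the starting minimum. You pay a climb of 16.6 kcal/mol to the saddle point. A single initial conformer underlies the barrier. And where does the path end? The step ends 1.0 kcal/mol above its start. From there you meet a return barrier of 15.6 kcal/mol. Is there another way over the top? Just one of the two paths over the top was computed.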